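In `CCC[C@H:3](C(C)C)[C:1](=O)[CH:6]=[N+:4]=[N-:9]>>CCC[C@H:3](C(C)C)[CH:6]=[C:1]=O.[N:4]#[N:9]`, which bonds have to be made and broken, and what does the barrier of this step come to?

The step drawn here, read from left to right, is a Wolff rearrangement.

Start with the list of changes, and keep the labels in view as we go. The bond to make is C3-C6, and the two bonds to break are C3-C1 and C6-N4. Two further bonds change their order in the same step. C1-C6 is a single bond in the reactant and rises to a double bond. N4-N9 is drawn as a double bond on the left and as a triple bond on the right.

Now look at what carries those bonds on the left. The reactant is one molecule, an alpha-diazo ketone. C1 is its carbonyl carbon: it holds the oxygen by a double bond and has two carbon neighbours, C3 and C6. C3 bears one hydrogen, a propyl chain and an isopropyl group, and it is drawn as a stereocentre. C6 bears one hydrogen and the diazo group, in which N4 carries the formal positive charge and the terminal N9 the formal negative charge.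

The right side holds two molecules. The larger one is a ketene, and what is new in it is the C3-C6 bond and the C1-C6 double bond: C1 now bears only the oxygen and C6, and C6 bears its hydrogen and C3. C3 is still drawn as a stereocentre, with C6 in the place that C1 held. The other product is a molecule of nitrogen, made of N4 and N9, with no formal charges.

Both barriers count from the reactant at its lowest located minimum, at B3LYP-D3(BJ)/def2-SVP in the gas phase, with geometries and harmonic frequencies of that level; in this class one molecule passes through the saddle point.

The energy that vibrations keep at absolute zero, the zero-point energy, differs between starting point and saddle point: that difference is added.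

The barrier goes from 41.9 kcal/mol in electronic energy to 38.3 kcal/mol with zero-point energy: by -3.6 kcal/mol.

104 reactions of the class are counted: their median correction is -3.6 kcal/mol, and four of five run from -3.9 kcal/mol to -3.3 kcal/mol.

For a further reaction of the class: its electronic barrier less 3.6 kcal/mol, margin 0.3 kcal/mol: enough in at least four of five counted reactions.

41.9 kcal/mol less 3.6 kcal/mol leaves 38.3 kcal/mol; computed: 38.3 kcal/mol; the gap, 0.0 kcal/mol, lies inside the margin. This step's electronic barrier is better taken from ωB97M-V/def2-TZVP, which on the same geometries gives 31.6 kcal/mol.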